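Which bonds have to be made and broken in `COC(=O)Oc1cccc[c:7]1[O:8]/[C:9](C)=[N:4]/C>>COC(=O)Oc1cccc[c:7]1[N:4](C)[C:9](C)=[O:8]`? C7-N4 has to form, and C7-O8 has to break. The step drawn here, read from left to right, is a Chapman rearrangement.

Now look at the molecule on the left. What is it? You have a benzene ring with substituents on two neighbouring ring carbons. One of these carbons is C7, and it bears O8. The other bears the methyl carbonate group, an oxygen tying it to the ring. No atom of that group carries a label, and none of its bonds changes in this step.

What hangs on O8? O8 links C7 to C9, and C9 carries O8 by a single bond, N4 by a double bond, and a methyl group. That makes the reactant an aryl imidate. N4 has a methyl group as its other substituent and carries no hydrogen.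

How many labelled atoms do you have to follow? Four, and they form a chain: C7, O8, C9, N4. Notice where the new bond goes: it joins the two ends of this chain, so N4 reaches the ring carbon that held O8.

And what happens at C9? O8-C9 rises to a double bond, and C9-N4 drops to a single bond. C9 stays attached to both O8 and N4, and its methyl group stays in place.

What do you get on the right? An amide: C7 now bears N4 in place of O8, N4 bears the ring, its methyl group and C9, and O8 is a carbonyl oxygen, off the ring.

Geometries from B3LYP-D3(BJ)/def2-SVP; on them electronic energies in the gas phase, barriers from the reactant at its lowest located minimum. This step's barrier is 38.6 kcal/mol at B3LYP/def2-SVP and 39.7 kcal/mol at B3LYP-D3(BJ)/def2-SVP: it moves by +1.1 kcal/mol. In its class, 102 steps computed alike, the same change comes to -0.3 kcal/mol in the median and to between -1.2 kcal/mol and +0.2 kcal/mol in eight of ten: this step lies over the upper end of that span. The class's median move, -0.3 kcal/mol, is small: what counts on a next step of this class computed alike is the allowance: the barrier at B3LYP/def2-SVP with the median added came within 0.9 kcal/mol of the barrier at B3LYP-D3(BJ)/def2-SVP in eight of ten or more of these steps. For this step the sum did not come within the allowance: 38.3 kcal/mol, 1.4 kcal/mol from its barrier at B3LYP-D3(BJ)/def2-SVP.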